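On the way across `Fc1c(F)c(F)c(C[C:4]#[CH:8])c(F)c1F.C1CO[BH:3]O1>>Fc1c(F)c(F)c(C/[CH:4]=[CH:8]/[B:3]2OCCO2)c(F)c1F`, two bonds have to be made and one has to be broken: C8-B3 and C4-H3 form, and B3-H3 breaks. As drawn, from left to right, this step is a hydroboration of an alkyne by a free monomeric borane, boron and hydrogen adding to one side over four centres.

As a synthetic chemist I start with the two partners and what is joined to what. The alkyne `[CH:8]#[C:4]Cc1c(F)c(F)c(F)c(F)c1F` has a benzene ring carrying five fluorines, and that ring is joined through a methylene group to the triple bond. C4 is the inner carbon of the triple bond, the one bonded to the methylene group. C8 is the outer carbon, and it carries a hydrogen of its own, which it keeps. The borane `[BH:3]1OCCO1` is a five-membered ring of one boron, two oxygens and two carbons. B3 is the boron of that ring, bonded to both oxygens and to H3. As drawn, H3 leaves B3 and goes to C4, while B3 goes to C8. C8-C4 is drawn triple on the left and double on the right. The product `Fc1c(F)c(F)c(C/[CH:4]=[CH:8]/[B:3]2OCCO2)c(F)c1F` keeps both rings, with the boron ring on C8 and the methylene group on C4. On the drawing, the fluorines, the oxygens and the methylene group keep their bonds. The atoms to keep an eye on are therefore C8, C4, B3 and H3. I want to know where the top of the climb lies, how high it is, and how far the bonds have come when it is reached.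

Unless something else is named, barriers are counted from the complex of the two partners and given in electronic energy, in the gas phase, at B3LYP-D3(BJ)/def2-SVP. The bond orders are of Wiberg's kind, in the IAO basis.

Look at the distance from B3 to C8 and the one from C4 to H3: the point at 26% of the stretch of the path in which the bonds change has an electronic energy at B3LYP-D3(BJ)/def2-SVP in the gas phase of 33.1 kcal/mol above the complex of the two partners, with 1.98 Å for C8-B3 (bond order 0.31), 2.06 Å for C4-H3 (0.02), 1.22 Å for B3-H3 (0.86).

Where does the transition state lie? The transition state comes at 43% of the stretch of the path in which the bonds change.

How high is that top? The calculation finds a 40.7 kcal/mol barrier at B3LYP-D3(BJ)/def2-SVP in the gas phase, in electronic energy, above the complex of the two partners, and right beside it stands a 40.3 kcal/mol barrier at ωB97M-V/def2-TZVP//B3LYP-D3(BJ)/def2-SVP in the gas phase, in electronic energy, above the complex of the two partners.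

How far have the bond changes come at that top? Judged by how far the bond changes have come at the transition state, 34% on average (under 40% early, over 60% late), the transition state is early; the per cent of the stretch says where it lies on the way, which is another measure.

For the pair of new bonds, C8-B3 is further along than C4-H3 at the transition state. The path has a single stage.

Now turn to H3 and its two partners, B3 and C4: the point at 74% of the stretch of the path in which the bonds change has an electronic energy at B3LYP-D3(BJ)/def2-SVP in the gas phase of 10.7 kcal/mol above the complex of the two partners, with 1.54 Å for C8-B3 (bond order 0.89), 1.14 Å for C4-H3 (0.77), 1.64 Å for B3-H3 (0.14).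

The path goes on beyond the point at 74% of that stretch: the energy there is still 55.4 kcal/mol above the minimum at the product end of the path. For the whole step the calculation gives a reaction energy of -44.7 kcal/mol at B3LYP-D3(BJ)/def2-SVP in the gas phase, in electronic energy, between the minima at the two ends of the path.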